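`COC(=O)[CH:7]=[N+:1]=[N-:2].C[C:5](C1CC1)=[S:4]`

How far, and which way, is the barrier of the step below corrected, and what margin belongs on a further step of its class? The ring of atoms in which the bonds change has five members at the saddle point, C7, N1, N2, C5 and S4, in the reaction `COC(=O)[CH:7]=[N+:1]=[N-:2].C[C:5](C1CC1)=[S:4]>>COC(=O)[C@@H:7]1[N:1]=[N:2][C@@:5](C)(C2CC2)[S:4]1`. As drawn, from left to right, this step is a 1,3-dipolar cycloaddition of a diazo compound to a thiocarbonyl group. In the diazo compound `COC(=O)[CH:7]=[N+:1]=[N-:2]`, C7 bears the methyl ester group and one hydrogen and is double-bonded to N1, which carries a formal positive charge; N1 is double-bonded to the terminal N2, which carries a formal negative charge. In the thiocarbonyl compound `C[C:5](=[S:4])C1CC1`, C5 is double-bonded to S4 and bears a methyl group and a cyclopropyl group. Two bonds form: C7-S4 joins the ester-bearing carbon to sulfur, and N2-C5 joins the terminal nitrogen to the thiocarbonyl carbon. C7-N1 drops to a single bond, and S4-C5 drops to a single bond. In the product `COC(=O)[C@@H:7]1[N:1]=[N:2][C@@:5](C)(C2CC2)[S:4]1`, the two new bonds close a ring that holds sulfur and both nitrogens; the formal charges are gone, and C7 and C5 are drawn as stereocentres. One level throughout, B3LYP-D3(BJ)/def2-SVP, gas phase, geometries and harmonic frequencies included; in this class two molecules meet at the saddle point; each barrier is taken from the separated molecules. To the electronic barrier is added the change in zero-point energy, the energy that a molecule's vibrations keep even at absolute zero. In electronic energy the barrier is 7.8 kcal/mol, with zero-point energy 8.8 kcal/mol: this step's correction comes to +1.0 kcal/mol. The class is counted over 44 steps: their median correction is +1.4 kcal/mol, and four in five of them fall between +1.0 kcal/mol and +1.8 kcal/mol; the step told here lies at the lower end of that range. The rule to carry over: electronic barrier plus 1.4 kcal/mol gives the barrier with zero-point energy, within 0.4 kcal/mol for at least four in five counted steps. Here: 9.2 kcal/mol by the sum, 8.8 kcal/mol by the calculation: 0.4 kcal/mol apart, inside the margin.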